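In `CC(=O)[CH:1]=[N+:7]=[N-:8].CS(=O)(=O)[C:6]#[N:3]>>CC(=O)[C@H:1]1[N:7]=[N:8][N:3]=[C:6]1S(C)(=O)=O`, which bonds have to be made, beginning with C1-C6 and N8-N3, and how far does the barrier of this step move between two kinds of calculation?

The step drawn here, read from left to right, is a 1,3-dipolar cycloaddition of a diazo compound to a nitrile.

Let us take the bonds one at a time. Two bonds have to be made: C1-C6 joins the diazo carbon to the nitrile carbon, and N8-N3 joins the terminal nitrogen of the diazo group to the nitrile nitrogen. C1-N7 is a double bond in the diazo compound, and it drops to a single bond. C6-N3 is a triple bond in the nitrile, and it drops to a double bond. N7-N8 is drawn as a double bond on both sides of the arrow.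

Now look at what sits at these atoms. In the diazo compound, C1 carries one hydrogen and an acetyl group, whose carbonyl carbon is bonded directly to C1. N7 is the central atom of the diazo group and has a formal positive charge, while N8 stands at its end and has a formal negative charge. In the nitrile, C6 carries a methylsulfonyl group through a carbon-sulfur bond, and that sulfur also bears two oxygens and a methyl group. N3 stands at the end of the nitrile and is bonded to C6 alone.

The product is a five-membered ring of C1, N7, N8, N3 and C6, and its nitrogens carry formal charges of zero. C1 is now a saturated ring carbon and a stereocentre, bearing its hydrogen and its acetyl group, and C6 bears the methylsulfonyl group.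

Electronic energies in the gas phase, barriers from the separated molecules; both levels on geometries from B3LYP-D3(BJ)/def2-SVP. The barrier of this step: 4.2 kcal/mol at B3LYP-D3(BJ)/def2-SVP; 11.2 kcal/mol at B3LYP-D3(BJ)/def2-TZVP; the move, +7.0 kcal/mol. That move has a median of +3.2 kcal/mol in its class (47 steps computed alike) and runs from +2.3 kcal/mol to +7.0 kcal/mol in eight of ten: this step lies at the upper edge of that span. A next step of this class computed alike: its barrier at B3LYP-D3(BJ)/def2-SVP plus the class's median, give or take 3.8 kcal/mol, is what to expect at B3LYP-D3(BJ)/def2-TZVP: it held in eight of ten or more of these steps. For this step the sum is 7.4 kcal/mol and the barrier at B3LYP-D3(BJ)/def2-TZVP 11.2 kcal/mol: 3.8 kcal/mol apart, within the allowance; taken as it is, the barrier at B3LYP-D3(BJ)/def2-SVP misses that at B3LYP-D3(BJ)/def2-TZVP by 7.0 kcal/mol; this step is one of the 47 steps counted.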